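The formyl member: `C[Si](C)(C)[N:2]=[N+:8]=[N-:9].C/[CH:3]=[CH:1]/C=O>>C[Si](C)(C)[N:2]1[N:8]=[N:9][C@H:1](C=O)[C@H:3]1C`. The methyl member: `C[Si](C)(C)[N:2]=[N+:8]=[N-:9].C/[CH:3]=[CH:1]/C>>C[Si](C)(C)[N:2]1[N:8]=[N:9][C@H:1](C)[C@H:3]1C`. One class holds both reactions shown: taken from left to right as drawn, either one is a 1,3-dipolar cycloaddition of an azide to an alkene.

Both members start from the same trimethylsilyl azide, with the silicon on N2 and the nitrogen chain running N2, N8, N9. On the left-hand side of each, that azide stands beside an alkene whose double bond joins C3 and C1, and C3 carries a methyl group. On the right-hand side of each there is one molecule, with a ring of five atoms: N2, N8, N9, C1 and C3. The bond changes can be read off the drawings once for both members. The bonds N2-C3 and N9-C1 form, and these two close the ring. No pair of atoms bonded on the left is apart on the right. The C3-C1 double bond drops to a single bond, and the N2-N8 double bond drops to a single bond. The plus charge on N8 and the minus charge on N9 are gone from the drawing. The one group changed sits on C1: a formyl group in the formyl member, a methyl group in the methyl member. C1 is itself an atom whose bonds change. The group stands directly on it on both sides: on an alkene carbon on the left, on the ring carbon bonded to N9 on the right.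

One definition serves both members: right-hand side less left-hand side, taken between the separate, relaxed molecules of the two sides; structures are not part of the comparison: reactants and products are those optimised at B3LYP-D3(BJ)/def2-SVP for both levels; which member has the lower, that is the more negative, reaction energy is said only for differences above 1.0 kcal/mol; gas phase and electronic energy are common to the four reaction energies. For the reaction energy at B3LYP/def2-SVP the calculation returns -8.5 kcal/mol for the formyl member and -13.3 kcal/mol for the methyl member, so that the methyl member lies 4.8 kcal/mol lower. At B3LYP-D3(BJ)/def2-SVP, -17.3 kcal/mol is computed as the reaction energy of the formyl member, -22.1 kcal/mol as that of the methyl member; the two differ by 4.8 kcal/mol, with the methyl member the lower. The difference, the methyl member's reaction energy less the formyl member's, is what a formal exchange would cost or give: the methyl member's reaction forwards together with the formyl member's backwards. The shifts from B3LYP/def2-SVP to B3LYP-D3(BJ)/def2-SVP are -8.8 kcal/mol (the formyl member) and -8.8 kcal/mol (the methyl member); the difference is -4.8 kcal/mol both times: unchanged to the tenth. In this class, where 490 pairs of 505 reactions are counted, a pair's difference changes by a median of 0.7 kcal/mol, against 7.2 kcal/mol for a reaction energy alone, both as sizes; in eight pairs out of ten the change is 1.2 kcal/mol or less; ranking is possible at B3LYP/def2-SVP for 353 pairs: at B3LYP-D3(BJ)/def2-SVP the ranking comes out the same in 310, opposite in none, too close to call in 43; this pair is part of that count. On a further pair from this class, estimate the difference at B3LYP-D3(BJ)/def2-SVP by the one at B3LYP/def2-SVP; eight times out of ten the two lie within 1.2 kcal/mol; the ranking is kept in 310 of 353 ranked pairs; one reaction energy alone shifts by 7.2 kcal/mol in the median, at least double the 0.7 kcal/mol of a difference; the counts compare one setting with the other and give no verdict on either level. In this pair the difference is the same to the tenth at both settings, within the rule's 1.2 kcal/mol; the methyl member stays the lower member, at B3LYP/def2-SVP and at B3LYP-D3(BJ)/def2-SVP.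

How often such an estimate holds was counted on some computed cases of the class; for further cases it may hold less often.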